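`C[CH2:3][OH:7].COC(C[CH:8]=[O:4])OC>>C[CH:3]=[O:7].COC(C[CH2:8][OH:4])OC`

`C[CH2:3][OH:7].C1COC(C[CH:8]=[O:4])O1>>C[CH:3]=[O:7].C1COC(C[CH2:8][OH:4])O1`

The two reactions drawn here belong to one class: read from left to right, each is an uncatalysed transfer of two hydrogens from an alcohol to a carbonyl group.

A single change separates the two aldehydes: the dimethoxymethyl member carries a carbon bearing two separate methoxy groups, and the 1,3-dioxolan-2-yl member carries a carbon whose two oxygens are joined by a two-carbon bridge into a five-membered ring. Everything else in the drawings is identical. The alcohol in both members is ethanol, whose C3 bears H3 and whose O7 bears H7. The carbonyl partner is an aldehyde with C8 doubly bonded to O4. H3-C8 and H7-O4 form; H3-C3 and O7-H7 break. C3-O7 rises to a double bond, and C8-O4 drops to a single bond. The changed group holds none of these atoms: it is attached to a methylene carbon, and that methylene carbon is bonded to C8, which puts one atom between the group and the reacting atoms. The methoxy groups and the ring take part in no bond change as drawn. Ethanol becomes acetaldehyde, and the aldehyde becomes a primary alcohol that retains the changed group on its methylene carbon.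

No lower barrier is named where the two lie within 1.0 kcal/mol; both kinds of energy rest on the geometries computed at B3LYP-D3(BJ)/def2-SVP, and the harmonic frequencies are computed there too; both members' barriers are counted from the separated molecules; the level B3LYP-D3(BJ)/def2-SVP and the gas phase hold for every barrier here; a zero-point-corrected energy holds the electronic energy and the zero-point energy of the harmonic vibrations. In electronic energy the calculation gives 18.6 kcal/mol for the dimethoxymethyl member and 17.1 kcal/mol for the 1,3-dioxolan-2-yl member: the two lie 1.5 kcal/mol apart, and the 1,3-dioxolan-2-yl member has the lower barrier. The barriers in the zero-point-corrected energy are 16.2 kcal/mol for the dimethoxymethyl member and 14.7 kcal/mol for the 1,3-dioxolan-2-yl member, a gap of 1.5 kcal/mol with the 1,3-dioxolan-2-yl member as the lower. Going from electronic energy to the zero-point-corrected energy, the barrier of the dimethoxymethyl member moves by -2.4 kcal/mol, that of the 1,3-dioxolan-2-yl member by -2.4 kcal/mol; the gap, the 1,3-dioxolan-2-yl member's barrier less the dimethoxymethyl member's, stays at -1.5 kcal/mol: no move, to the tenth. Over 250 counted pairs, made of 226 reactions of this class, by size, the median move is 2.5 kcal/mol for a barrier and 0.2 kcal/mol for a gap, and eight gaps of ten move by 0.3 kcal/mol or less; where the gap is called in electronic energy, in 136 pairs, the order holds in the zero-point-corrected energy in 118, turns in none and is too close to call in 18; this pair is one of those counted. With a further pair of the class in view, take the gap in electronic energy as the estimate of the gap in the zero-point-corrected energy, usually to within 0.3 kcal/mol; against a gap's 0.2 kcal/mol, a barrier's own median move is 2.5 kcal/mol: twice as much or more; what is counted is how the change of the kind of energy carries through a pair, not the error of the harmonic treatment. This pair's gap moves by 0.0 kcal/mol, within the 0.3 kcal/mol that eight of ten keep; the pair's order holds: the 1,3-dioxolan-2-yl member has the lower barrier in electronic energy and in the zero-point-corrected energy.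

How often such an estimate holds was counted on some computed cases of the class; for further cases it may hold less often.

B3LYP-D3(BJ)/def2-SVP puts the electronic barriers too low: on the same geometries ωB97M-V/def2-TZVP gives 27.1 kcal/mol for the dimethoxymethyl member and 26.4 kcal/mol for the 1,3-dioxolan-2-yl member.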